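I look at the drawing before anything else: `CS/[CH:4]=[CH:2]/[CH:1]=[CH2:9].CC(=O)OC[CH:3]=[O:5]>>CS[C@H:4]1[CH:2]=[CH:1][CH2:9][O:5][C@@H:3]1COC(C)=O`. A methylthio group sits on C4, at one end of the four-carbon chain. C9, the other end, is a bare methylene. The aldehyde carbon C3 carries the acetoxymethyl group, and O5 is the carbonyl oxygen on it. C4-C3 forms and C9-O5 forms, so a ring of six atoms closes. C3-O5, C4-C2 and C1-C9 drop to single bonds. C2-C1 rises to a double bond. The step drawn here, read from left to right, is a hetero-Diels-Alder reaction of a diene with a heterodienophile.

What should the climb cost? The forecaster mistakenly reasoned that the sulfur lone pair puts extra electron density on C4, when that donation in fact makes the far carbon, C9, the nucleophilic end of the diene. From that mistaken premise it reasoned that the C4 terminus suits the electrophilic C3. The forecaster thought the acetoxymethyl group makes C3 a somewhat better acceptor than a plain aliphatic aldehyde carbon. The forecaster argued that a strong and polarized carbon-oxygen pi bond makes a carbonyl a poorer partner than an activated alkene. It expected a barrier noticeably higher than an activated alkene would give. On the energy of the whole step, the forecaster reasoned that turning two pi bonds into two sigma bonds is strongly favorable. It reasoned that forming one ring from two molecules carries a cost. It expected a moderately exothermic outcome.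

I fix the convention before I quote anything: unless something else is named, an energy here is an electronic energy at ωB97M-V/def2-TZVP on geometries from B3LYP-D3(BJ)/def2-SVP in the gas phase and a barrier is counted from the separated molecules. The transition state computed for this step is the exo one. I take the bare number first. The calculation puts the climb at a barrier of 25.5 kcal/mol above the separated molecules, in electronic energy at ωB97M-V/def2-TZVP//B3LYP-D3(BJ)/def2-SVP in the gas phase. The blind forecast of 25.0 kcal/mol for the barrier in electronic energy above the separated molecules at ωB97M-V/def2-TZVP//B3LYP-D3(BJ)/def2-SVP in the gas phase turned out 0.5 kcal/mol too low, which counts as a hit.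

Now I walk through the other kinds of energy, one stop at a time. The first stop is a barrier of 28.4 kcal/mol above the separated molecules, in electronic energy with zero-point energy at ωB97M-V/def2-TZVP//B3LYP-D3(BJ)/def2-SVP in the gas phase. The second stop is a barrier of 27.0 kcal/mol above the separated molecules, in enthalpy at ωB97M-V/def2-TZVP//B3LYP-D3(BJ)/def2-SVP in the gas phase. The third stop is a barrier of 43.4 kcal/mol above the separated molecules, in free energy (harmonic, 1 atm) at ωB97M-V/def2-TZVP//B3LYP-D3(BJ)/def2-SVP in the gas phase. The fourth stop is a barrier of 43.5 kcal/mol above the separated molecules, in free energy (low modes after Grimme, 1 atm) at ωB97M-V/def2-TZVP//B3LYP-D3(BJ)/def2-SVP in the gas phase. The standard state is the reference concentration, or pressure, at which each species enters a free energy. The fifth stop is a barrier of 41.5 kcal/mol above the separated molecules, in free energy (harmonic, 1 M) at ωB97M-V/def2-TZVP//B3LYP-D3(BJ)/def2-SVP in the gas phase. The sixth stop is a barrier of 41.6 kcal/mol above the separated molecules, in free energy (low modes after Grimme, 1 M) at ωB97M-V/def2-TZVP//B3LYP-D3(BJ)/def2-SVP in the gas phase.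

So far I have counted from one zero. The two partners also form a complex, and that minimum at the reactant end of the path is a starting point of its own. Counted from it, the calculation has a barrier of 30.3 kcal/mol above the complex of the two partners, in electronic energy at ωB97M-V/def2-TZVP//B3LYP-D3(BJ)/def2-SVP in the gas phase. The same zero carries a barrier of 34.3 kcal/mol above the complex of the two partners, in free energy (low modes after Grimme, 1 atm) at ωB97M-V/def2-TZVP//B3LYP-D3(BJ)/def2-SVP in the gas phase. Next I ask how far apart the two zeros lie. Counted from the complex of the two partners the barrier in electronic energy at B3LYP-D3(BJ)/def2-SVP in the gas phase is 8.0 kcal/mol higher than counted from the separated molecules. One caution: in a basis of this size each partner borrows the other's basis functions once the two are close, which lowers the complex and the transition state by a few kcal/mol against the separated molecules (basis-set superposition).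

Where does the step lead? The step has a reaction energy of -27.5 kcal/mol between the separate, relaxed molecules of the two sides, in electronic energy at ωB97M-V/def2-TZVP//B3LYP-D3(BJ)/def2-SVP in the gas phase. The blind forecast of -18.0 kcal/mol for the reaction energy in electronic energy between the separate, relaxed molecules of the two sides at ωB97M-V/def2-TZVP//B3LYP-D3(BJ)/def2-SVP in the gas phase turned out 9.5 kcal/mol too high. The path has a reaction energy of -21.5 kcal/mol between the minima at the two ends of the path, in electronic energy at ωB97M-V/def2-TZVP//B3LYP-D3(BJ)/def2-SVP in the gas phase. I also note a reaction energy of -17.2 kcal/mol between the minima at the two ends of the path, in electronic energy at B3LYP-D3(BJ)/def2-SVP in the gas phase.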